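Let us start with what stands on the board. On the left we have `COc1ccc([C:2]#[N+:6][O-:3])cc1`: C2 carries a benzene ring with a methoxy group para to it, C2 is triply bonded to N6, and N6 carries O3. N6 bears the positive formal charge and O3 the negative one. The partner is `[CH:4]#[C:7]OC`, where C7 bears a methoxy group and C4 bears a hydrogen, with a triple bond between those two carbons. The whole change is `COc1ccc([C:2]#[N+:6][O-:3])cc1.CO[C:7]#[CH:4]>>COc1ccc(-[c:2]2[n:6][o:3][cH:4][c:7]2OC)cc1`. The step drawn here, read from left to right, is a 1,3-dipolar cycloaddition of a nitrile oxide to an alkyne.

We draw two new bonds, C2-C7 and O3-C4, and they close a ring of five atoms. In the product C2 still holds the aryl group and C7 still holds the methoxy group, and those two carbons are now neighbours.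

What might we anticipate from the drawing alone? One would expect the methoxy group on C7 to push electron density onto C4. The forecaster reasoned that C4 should then seek C2 as the electrophilic end of the dipole. It reasoned that the pairing drawn here should be the mismatched one, with the barrier pushed up. One would also expect the aryl ring on C2 to conjugate with the dipole and add a bit to the barrier. For the overall change, the forecaster reasoned that trading two pi bonds for two sigma bonds should release a great deal of energy. It expected the finished ring to add further stabilization.

So how high is the pass? First we fix our convention: unless something else is named, an energy here is an electronic energy at ωB97M-V/def2-TZVP on geometries from B3LYP-D3(BJ)/def2-SVP in the gas phase and a barrier is counted from the separated molecules. The calculation arrives at a barrier that comes to 16.1 kcal/mol above the separated molecules, in electronic energy at ωB97M-V/def2-TZVP//B3LYP-D3(BJ)/def2-SVP in the gas phase. The blind forecast of 14.5 kcal/mol for the barrier in electronic energy above the separated molecules at ωB97M-V/def2-TZVP//B3LYP-D3(BJ)/def2-SVP in the gas phase lies 1.6 kcal/mol under the calculated value and counts as a hit.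

Now let us walk through the kinds of energy for this same saddle point. Zero-point energy is the vibrational energy that a molecule keeps even in its lowest state. With that term included, we have a barrier that comes to 16.6 kcal/mol above the separated molecules, in electronic energy with zero-point energy at ωB97M-V/def2-TZVP//B3LYP-D3(BJ)/def2-SVP in the gas phase. Enthalpy comes next, and there we read a barrier that comes to 16.2 kcal/mol above the separated molecules, in enthalpy at ωB97M-V/def2-TZVP//B3LYP-D3(BJ)/def2-SVP in the gas phase. Turning to free energy, we find a barrier that comes to 28.7 kcal/mol above the separated molecules, in free energy (harmonic, 1 atm) at ωB97M-V/def2-TZVP//B3LYP-D3(BJ)/def2-SVP in the gas phase. Treating the low modes after Grimme brings us to a barrier that comes to 29.5 kcal/mol above the separated molecules, in free energy (low modes after Grimme, 1 atm) at ωB97M-V/def2-TZVP//B3LYP-D3(BJ)/def2-SVP in the gas phase. The standard state is the remaining choice, and the harmonic treatment then gives a barrier that comes to 26.8 kcal/mol above the separated molecules, in free energy (harmonic, 1 M) at ωB97M-V/def2-TZVP//B3LYP-D3(BJ)/def2-SVP in the gas phase. The Grimme treatment, on that same footing, gives a barrier that comes to 27.6 kcal/mol above the separated molecules, in free energy (low modes after Grimme, 1 M) at ωB97M-V/def2-TZVP//B3LYP-D3(BJ)/def2-SVP in the gas phase.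

Where does the step lead once we are over the pass? The path has a reaction energy of -82.2 kcal/mol between the minima at the two ends of the path, in electronic energy at ωB97M-V/def2-TZVP//B3LYP-D3(BJ)/def2-SVP in the gas phase. The geometry level has a reaction energy of -78.1 kcal/mol between the minima at the two ends of the path, in electronic energy at B3LYP-D3(BJ)/def2-SVP in the gas phase. The two sides have a reaction energy of -86.5 kcal/mol between the separate, relaxed molecules of the two sides, in electronic energy at ωB97M-V/def2-TZVP//B3LYP-D3(BJ)/def2-SVP in the gas phase. The blind forecast of -66.0 kcal/mol for the reaction energy in electronic energy between the separate, relaxed molecules of the two sides at ωB97M-V/def2-TZVP//B3LYP-D3(BJ)/def2-SVP in the gas phase lies 20.5 kcal/mol over the calculated value.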